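Let us put the reactant on the board, `N[CH2:1][CH:6]1C[CH:7]1[CH:9]=[CH2:3]`, and read what sits where. C1 is a methylene carbon that carries the amino group and the hydrogen H1. C1 is attached to C6, a carbon of the three-membered ring. C7 is also a ring carbon, and it carries the vinyl group, C9 and the terminal C3. The product is `N/[CH:1]=[CH:6]/C/[CH:7]=[CH:9]\[CH3:3]`, an open chain with two double bonds and the amino group on one of them.

Which bonds must change? C1-H1 breaks and C3-H1 forms, so the hydrogen passes from the carbon beside nitrogen to the vinyl terminus. The ring bond C6-C7 breaks. C1-C6 rises to a double bond, C7-C9 rises to a double bond, and C3-C9 drops to a single bond. The reacting atoms C1, H1, C3, C9, C7 and C6 make a ring of six atoms.

What would one say from the structures alone? The forecaster reasoned that a single cyclic array of six atoms should give one transition state and a path without an intermediate. The forecaster argued that opening the small ring should push the step toward product, and that the amino group should weaken the bond from C1 to H1 and steady any positive character there. It reasoned that both effects should pull the barrier under that of a plain alkyl analogue. The forecaster thought that the hydrogen transfer would therefore run ahead of the ring opening, with the ring bond expected to finish mainly past the top. The forecaster judged that these opposing tendencies should leave the transition state about midway.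

Now we walk the path, and we need our conventions: barriers are counted from the minimum at the reactant end of the path; unless something else is named they are given in electronic energy, in the gas phase, at B3LYP-D3(BJ)/def2-SVP; bond orders are Wiberg bond orders in the IAO basis and charges are IAO charges.

We start at the reactant end of the bond-changing stretch and look at the distance from H1 to the vinyl terminus and at the ring bond: 4% into the stretch of the path in which the bonds change, the electronic energy at B3LYP-D3(BJ)/def2-SVP in the gas phase stands at 12.0 kcal/mol above the minimum at the reactant end of the path; C3-H1 is 1.98 Å long (bond order 0.05), C1-H1 is 1.10 Å long (0.89), C6-C7 is 1.65 Å long (0.85).

Next we move to the middle of the stretch and look at the same three bonds again: 50% into that stretch the energy stands at 31.5 kcal/mol; C3-H1 is 1.67 Å long (bond order 0.20), C1-H1 is 1.17 Å long (0.72), C6-C7 is 2.02 Å long (0.54).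

Where is the top? The calculation says that the transition state lies at 59% of the stretch of the path in which the bonds change. For its height the calculation gives a barrier of 33.3 kcal/mol in electronic energy above the minimum at the reactant end of the path at B3LYP-D3(BJ)/def2-SVP in the gas phase. On the same geometries, the second functional gives a barrier of 40.0 kcal/mol in electronic energy above the minimum at the reactant end of the path at ωB97M-V/def2-TZVP//B3LYP-D3(BJ)/def2-SVP in the gas phase. On the height: the blind forecast of 25.0 kcal/mol for the barrier in electronic energy above the minimum at the reactant end of the path at B3LYP-D3(BJ)/def2-SVP in the gas phase came out 8.3 kcal/mol too low.

How does the hydrogen stand between its two carbons at the top? The calculation finds that C1-H1 and C3-H1 are about equally far along at the transition state.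

On the position of the top: the blind forecast that the transition state would be central holds: judged by how far the bond changes have come, the transition state is central.

On the number of stages: the forecast that the path would run in one stage holds: the path has a single stage.

That leaves the sequence of hydrogen transfer and ring opening, and here we have two markers: C3-H1 reaches half of its change at 62% of the stretch of the path in which the bonds change, and C6-C7 reaches half of its change at 55% of that stretch. On the sequence: the blind forecast that C3-H1 would change before C6-C7 along the path has the numbers leaning against it: they put C6-C7 ahead, though not by enough on every measure for a firm call.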